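In `CCOC(=O)[C:9]1=[CH:7][C@H:3](C)[N:8]=[N:4][CH2:6]1>>CCOC(=O)[C:9](/[CH:7]=[CH:3]\C)=[CH2:6].[N:8]#[N:4]`, the bonds to be broken are C3-N8 and C6-N4, and no bond has to be made between atoms that start apart. The reactant is a six-membered ring of four carbon atoms and two neighbouring nitrogen atoms, with one nitrogen-nitrogen double bond and one carbon-carbon double bond. C3 is a stereogenic ring carbon that carries a methyl group and a hydrogen and is joined to N8 and C7. C6 is a ring methylene carbon joined to N4 and C9. C9 and C7 are the two ends of the ring's carbon-carbon double bond: C9 carries the ethyl ester group, which stands directly beside C6, and C7 carries a hydrogen. As the two carbon-nitrogen bonds go, the ring opens and N4 and N8 leave as a molecule of dinitrogen, in which N4-N8 is a triple bond. The carbon chain that remains is a diene: C3-C7 rises to a double bond in the (Z) form, C9-C6 rises to a double bond, and C7-C9 drops to a single bond. C6 is now a terminal methylene end, and C3 is a doubly bonded carbon with its methyl group and a hydrogen.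
A card (a summary in numbers, counted over reactions of one class) of this reaction's class rests on 48 reactions that we have computed ourselves; each is, as drawn, a retro-Diels-Alder loss of dinitrogen from a 3,6-dihydropyridazine to a diene; all of them start from a 3,6-dihydropyridazine with groups beside nitrogen and on the double bond; of each the card counts the path that forms the new stereogenic double bond in the (Z) form. All energies here are electronic, at ωB97M-V/def2-TZVP//B3LYP-D3(BJ)/def2-SVP in the gas phase, and a barrier is measured from the minimum at the reactant end of the path. The barriers on the card centre on a median of 14.0 kcal/mol and, for eight of ten, stay between 11.0 kcal/mol and 16.7 kcal/mol. With each member left out in turn, the median of the others misses its barrier by 2.1 kcal/mol on the mean and comes within two kcal/mol for 40% of them. The other members' median gives this reaction 14.0 kcal/mol. The barrier that the calculation finds for this reaction is 15.6 kcal/mol. Among the card's barriers this one lies inside the span that holds eight of ten. The estimate stands 1.6 kcal/mol too low, which is smaller than the 2.1 kcal/mol that the card errs by on the mean. For the two breaking bonds the card keeps two counts: one of the shorter and one of the longer in each reaction; at the saddle point, the shorter breaking bond (C6-N4 here): between 1.71 Å and 1.84 Å in eight of ten of the card's reactions, 1.80 Å by the card's estimate, 1.77 Å in the calculation; the longer breaking bond (C3-N8 here): between 1.85 Å and 1.97 Å in eight of ten of the card's reactions, 1.88 Å by the card's estimate, 1.94 Å in the calculation.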